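I start with what the forecaster could see. It saw the structures and the bonds that change, and it saw the level and the medium. It saw no number of the calculation. So I begin from the drawing alone. The reaction as drawn is `[BH3-:7][NH3+:3].CC(C)[N:4]=[C:1](C)C>>[BH2:7][NH2:3].CC(C)[NH:4][CH:1](C)C`.

As drawn, from left to right, this step is a transfer of two hydrogens from an amine borane to an imine.

Partner A is `[BH3-:7][NH3+:3]`, which bears H3, N3, H7 and B7, and partner B is `C[C:1](C)=[N:4]C(C)C`, which bears C1 and N4.

I read the changes off the drawing. H7 sits on B7. H3 sits on N3. B7-H7 breaks and H7-C1 forms. H3-N3 breaks and H3-N4 forms. That makes two bonds that break and two that form. C1-N4 drops to a single bond. C1 carries two methyl groups. N4 carries an isopropyl group.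

Now I follow the forecaster's reasoning. The forecaster reasoned that H7 should be hydridic and should go to the electrophilic C1. It reasoned that H3 should be protic and should go to the basic N4. The forecaster thought the two methyl groups would make C1 less electrophilic and so raise the barrier. It thought the isopropyl group would help the transfer of H3 by raising the basicity of N4. The forecaster judged that one figure for the barrier could be fixed from these opposing effects. The forecaster expected H3 to lie roughly midway between N3 and N4 and slightly closer to N4. It expected H7 to stay relatively far from C1, since the transfer to that carbon should lag. The forecaster pictured both forming bonds as partly made and both breaking bonds as clearly stretched, so it concluded that the transition state should be central.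

I turn to the calculation. Barriers are counted from the separated molecules; unless something else is named they are given in electronic energy, in the gas phase, at M06-2X/def2-TZVP//B3LYP-D3(BJ)/def2-SVP. I want to know what kind of point I am looking at. The optimised saddle point has a single imaginary frequency of 1008i cm-1. The path has a single stage.

I settle the two ends of the step before the climb. The step as a whole carries a -27.6 kcal/mol reaction energy in electronic energy between the separate, relaxed molecules of the two sides at M06-2X/def2-TZVP//B3LYP-D3(BJ)/def2-SVP in the gas phase.

How high is the climb? The calculation gives a barrier of 10.4 kcal/mol in electronic energy above the separated molecules at M06-2X/def2-TZVP//B3LYP-D3(BJ)/def2-SVP in the gas phase. The blind forecast of 23.0 kcal/mol for the barrier in electronic energy above the separated molecules at M06-2X/def2-TZVP//B3LYP-D3(BJ)/def2-SVP in the gas phase was 12.6 kcal/mol too high.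

Next come the frontier orbitals of the two partners. The gap from the HOMO of partner A to the LUMO of partner B at B3LYP-D3(BJ)/def2-SVP, 7.5 eV, is larger than the gap from the HOMO of partner B to the LUMO of partner A at B3LYP-D3(BJ)/def2-SVP, 6.5 eV.

Now the geometry. I take H3 and its destination as my yardstick, which is H3-N4 measuring 1.02 Å at the product end of the path. The optimised structure has H3-N4 measuring 1.21 Å at the transition state. The forecast of 1.45 Å for H3-N4 was 0.24 Å too long.

H7 is the other traveller. Its destination is H7-C1 measuring 1.11 Å at the product end of the path. The saddle point shows H7-C1 measuring 1.78 Å at the transition state. The forecast of 1.55 Å for H7-C1 was 0.23 Å too short.

What of the two bonds that break? Their starting values are H3-N3 measuring 1.05 Å at the reactant end of the path and B7-H7 measuring 1.23 Å. At the saddle point they stand at H3-N3 measuring 1.40 Å at the transition state and B7-H7 measuring 1.30 Å.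

How far has the electron density moved? Bond orders are Wiberg bond orders in the IAO basis and charges are IAO charges, at B3LYP-D3(BJ)/def2-SVP. I begin with the charge between the partners. Partner B has given up 0.16 e of charge at the transition state, and partner A has taken up 0.16 e of charge at the transition state.

I go through the bonds one by one. The saddle point carries an H3-N4 bond order of 0.53 at the transition state and an H7-C1 bond order of 0.18. The two bonds that break stand at an H3-N3 bond order of 0.37 and a B7-H7 bond order of 0.74. The calculation also assigns a C1-N4 bond order of 1.52 and a B7-N3 bond order of 0.93.

I commit to the progress of each bond. H3-N4 has made 53% of its change in bond order, and H3-N3 has made 53% of its change in bond order. Along the path H3-N3 and H3-N4 change together. H7-C1 has made 20% of its change in bond order at the transition state, and B7-H7 has made 24% of its change in bond order. Along the path H7-C1 lags behind H3-N4.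

I check the motion at the saddle point. Of the stretching of the four forming and breaking bonds in the imaginary mode, H3-N3 makes up 52%. Of the stretching of the four forming and breaking bonds in the imaginary mode, H3-N4 makes up 35%.

One number remains for the balance of the bonds, and the calculation assigns a synchronicity of 0.73 at the transition state. The four forming and breaking bonds have made 37% of their change in bond order on average at the transition state. The blind forecast that the transition state would be central does not hold: this is an early transition state.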